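A: Start from the drawn reactant, `C=[C:9](C/[CH:5]=[C:3](\N)O)[N:7]=O`. C9 carries a terminal methylene group and the nitroso nitrogen N7. One methylene carbon links C9 to C5, an alkene carbon with one hydrogen. C5 is double-bonded to C3, and C3 bears an amino group and a hydroxyl group.

B: And the product, `C=C1CC1C(N)(O)N=O`?

A: There the nitroso group sits on C3, beside the amino and hydroxyl groups. C9, the linking methylene carbon and C5 make a three-membered ring, and the exocyclic methylene group stays on C9.

B: Then which bonds have to change?

A: Read them from `C=[C:9](C/[CH:5]=[C:3](\N)O)[N:7]=O>>C=[C:9]1C[CH:5]1[C:3](N)(O)[N:7]=O`. C9-C5 forms and C3-N7 forms. C9-N7 breaks. C3-C5 drops to a single bond.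

B: That is two bonds made and one broken. What joins the reacting atoms at the saddle point?

A: C9, C5, C3 and N7 form a ring of four atoms at the saddle point.

B: Where do the structures come from?

A: The saddle point and the minima on both sides of it were optimised at B3LYP-D3(BJ)/def2-SVP. Every other level is a single point on those structures.

B: Two questions, then. How high is the barrier at the level of the geometries? And what do the other levels give for it?

A: The convention comes ahead of any energy: unless something else is named, an energy here is an electronic energy at B3LYP-D3(BJ)/def2-SVP in the gas phase, and a barrier is counted from the minimum at the reactant end of the path.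

B: Good. Now the barriers, the two related levels and then the remaining one.

A: For this nitroso shift with ring closure, on the geometries optimised at B3LYP-D3(BJ)/def2-SVP, the saddle point's and those of the minima on both sides, the barrier in electronic energy above the minimum at the reactant end of the path in the gas phase comes to 66.7 kcal/mol at B3LYP-D3(BJ)/def2-SVP, 67.3 kcal/mol at B3LYP/def2-SVP and 70.9 kcal/mol at ωB97M-V/def2-TZVP.

B: What about the energy between the two minima?

A: The geometries' own level returns a reaction energy of 28.8 kcal/mol in electronic energy between the minima at the two ends of the path at B3LYP-D3(BJ)/def2-SVP in the gas phase. With the dispersion term left out, the calculation finds a reaction energy of 29.1 kcal/mol in electronic energy between the minima at the two ends of the path at B3LYP/def2-SVP//B3LYP-D3(BJ)/def2-SVP in the gas phase. The remaining level yields a reaction energy of 23.2 kcal/mol in electronic energy between the minima at the two ends of the path at ωB97M-V/def2-TZVP//B3LYP-D3(BJ)/def2-SVP in the gas phase.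

B: Back to the barrier. What does the dispersion term do to it?

A: For this saddle point, at B3LYP-D3(BJ)/def2-SVP, in electronic energy, the D3(BJ) dispersion term moves the barrier, counted from the minimum at the reactant end of the path, by 0.5 kcal/mol, which counts as about the same.

B: And the shift against the level of the geometries?

A: Here going from B3LYP-D3(BJ)/def2-SVP to ωB97M-V/def2-TZVP//B3LYP-D3(BJ)/def2-SVP, in electronic energy in the gas phase, raises the barrier, counted from the minimum at the reactant end of the path, by 4.2 kcal/mol.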